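`C[C:9]1(C)[CH:5]=[CH:2][CH:3]=[CH:4][S:8]1>>C[C:9](C)=[CH:5]/[CH:2]=[CH:3]\[CH:4]=[S:8]`

`COC(OC)[C:5]1=[CH:2][CH:3]=[CH:4][S:8][C:9]1(C)C>>COC(OC)[C:5](/[CH:2]=[CH:3]\[CH:4]=[S:8])=[C:9](C)C`

Each of the two reactions drawn here, read from left to right, is a six-electron ring opening of a 2H-thiopyran, in which the bond from sulfur to the saturated ring carbon breaks, to an open-chain thiocarbonyl compound with a cis middle double bond.

The two structures differ at one position: the hydrogen on C5 in the hydrogen member is replaced in the dimethoxymethyl member by a dimethoxymethyl group, a carbon that carries two methoxy groups and one hydrogen. Each reactant is a ring of six atoms, one sulfur and five carbons. In this ring S8 is bonded to C4 and to C9, C9 bears two methyl groups, and double bonds join C5 to C2 and C3 to C4. In both members S8-C9 breaks and no new bond forms. Along the chain, C9-C5 rises to a double bond, C2-C3 rises to a double bond, and S8-C4 rises to a double bond; C5-C2 drops to a single bond, and C3-C4 drops to a single bond. The changed group stands on C5, which is directly bonded to C9, one end of the breaking bond, and lies two bonds from S8. Each product is an open chain running from S8 through C4, C3, C2 and C5 to C9, with a thiocarbonyl group at one end and a double bond to the dimethyl-bearing C9 at the other. In the dimethoxymethyl member the group remains on C5.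

Every barrier below is computed at B3LYP-D3(BJ)/def2-SVP in the gas phase; gaps of 1.0 kcal/mol or less are left uncalled; a barrier means, for both members, the height above the reactant at its lowest located minimum; the geometries come from B3LYP-D3(BJ)/def2-SVP for both kinds of energy, the harmonic frequencies from the same level; 298.15 K and 1 atm, ideal gas, are the conditions of the free energies.

In electronic energy the barrier is 22.6 kcal/mol for the hydrogen member and 24.2 kcal/mol for the dimethoxymethyl member: the hydrogen member has the lower barrier, by 1.6 kcal/mol.

The hydrogen member's barrier stands at 21.0 kcal/mol and the dimethoxymethyl member's at 21.6 kcal/mol in free energy: the two lie 0.6 kcal/mol apart, too close to call.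

Going from electronic energy to free energy, the barrier of the hydrogen member moves by -1.6 kcal/mol, that of the dimethoxymethyl member by -2.6 kcal/mol; with its sign, as the dimethoxymethyl member's barrier less the hydrogen member's, the gap reads +1.6 kcal/mol and then +0.6 kcal/mol: a move of 1.0 kcal/mol.

For the 263 pairs counted in this class, which 242 reactions make up, a barrier's move has a median size of 1.6 kcal/mol, a gap's move one of 0.2 kcal/mol, and eight of ten gaps move by no more than 0.7 kcal/mol; among the 160 pairs with a called gap in electronic energy the order is the same in free energy for 150, the other way round for none and too close to call for 10; the count takes in this pair too.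

When a further pair of the class is taken up, the gap in electronic energy stands for the gap in free energy, give or take 0.7 kcal/mol in eight cases of ten; against a gap's 0.2 kcal/mol, a barrier's own median move is 1.6 kcal/mol: twice as much or more; the 0.7 kcal/mol comes from the spread of the gaps' moves and says nothing of the error of the harmonic treatment.

Here the gap moves by 1.0 kcal/mol, which is beyond the allowance of 0.7 kcal/mol; the order of the two is called in electronic energy and too close to call in free energy.

How often such an estimate holds was counted on some computed cases of the class; for further cases it may hold less often.

Outside that comparison, on the same geometries, the more reliable ωB97M-V/def2-TZVP gives electronic barriers of 30.9 kcal/mol for the hydrogen member and 32.4 kcal/mol for the dimethoxymethyl member.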